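What sits on the reacting atoms of `[Cl:8][C:5][Cl:9].CCOC(=O)C(C)(C)[C:3]#[CH:6]>>CCOC(=O)C(C)(C)[C:3]1=[CH:6][C@@:5]1([Cl:8])[Cl:9]`? You find two chlorine atoms on C5, one hydrogen on C6, and on C3 a carbon that bears two methyl groups and an ethyl ester group. The step drawn here, read from left to right, is an addition of a singlet carbene to an alkyne (a cyclopropene forms). Now take the molecules one at a time. On the left you have two of them. The carbene `[Cl:8][C:5][Cl:9]` is a single carbon, C5, with its two chlorine atoms and nothing else. The alkyne `[CH:6]#[C:3]C(C)(C)C(=O)OCC` ends in the triple bond C6-C3, with C6 as the terminal carbon of the chain. On the right you have one molecule, the cyclopropene `CCOC(=O)C(C)(C)[C:3]1=[CH:6][C:5]1([Cl:8])[Cl:9]`. What is new there? C5-C6 forms and C5-C3 forms, each running from the carbene carbon to one alkyne carbon. Count the ring: C3, C6 and C5 make three atoms. And what is gone? No bond breaks. C6-C3, a triple bond on the left, is drawn as a double bond on the right, and it lies inside the ring. How many neighbours does each reacting carbon have in the product? C5 has four, while C6 and C3 have three each.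

The two levels differ in how the energy is computed, not in the structures: the geometries are those of B3LYP-D3(BJ)/def2-SVP; a reaction energy is the difference between the separate, relaxed molecules of the two sides; electronic energies in the gas phase are used throughout. This step's reaction energy is -75.3 kcal/mol at B3LYP-D3(BJ)/def2-SVP and -68.6 kcal/mol at ωB97M-V/def2-TZVP, a shift of +6.7 kcal/mol. Within the class, over 239 counted steps, shifts run from +5.0 kcal/mol to +7.3 kcal/mol in eight cases of ten, with a median of +6.1 kcal/mol; this step, one of those counted, lies inside that span. Given a further step of the class, add 6.1 kcal/mol to its reaction energy at B3LYP-D3(BJ)/def2-SVP to estimate the one at ωB97M-V/def2-TZVP; 1.2 kcal/mol is the margin, as far as that span reaches from the median; it is the shift's spread that the margin measures: how near either level comes to the true value is another matter. For this step the rule yields -75.3 kcal/mol plus 6.1 kcal/mol, that is -69.2 kcal/mol, against -68.6 kcal/mol at ωB97M-V/def2-TZVP; the two values lie 0.6 kcal/mol apart, inside the margin.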